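The bonds to be broken in `C[Si](C)(C)[C:5]1=[CH:1][C:8](=[O:3])[C:7](=[O:2])[O:10]1>>C[Si](C)(C)[C:5]([CH:1]=[C:8]=[O:3])=[O:10].[C-:7]#[O+:2]` are O10-C7 and C7-C8, and every other change lies between atoms that are already bonded to each other. The step drawn here, read from left to right, is a loss of carbon monoxide from a furan-2,3-dione to an alpha-oxoketene. The reactant `C[Si](C)(C)[C:5]1=[CH:1][C:8](=[O:3])[C:7](=[O:2])[O:10]1` is a five-membered ring of C5, C1, C8, C7 and O10. O10 is the one ring oxygen, and it links C5 to C7. C5 carries the trimethylsilyl group through a carbon-silicon bond, and this group stays on C5 in the drawn product. C5 is joined to C1 by the one carbon-carbon double bond of the ring, and C1 bears the one hydrogen on the ring. C8 and C7 are neighbouring carbonyl carbons: C8 bears O3, and C7 bears O2. C7 is also bonded to O10, which makes an ester group within the ring. Both bonds that break end at C7, which leaves this carbon attached to O2 alone. The ring opens and gives two molecules. C7 and O2 depart as carbon monoxide, `[C-]#[O+]`, with a triple bond between them where the ring had a double bond. In the open chain `C[Si](C)(C)[C:5](=[O:10])[CH:1]=[C:8]=[O:3]`, O10-C5 rises to a double bond, C1-C5 drops to a single bond and C8-C1 rises to a double bond. C8-O3 is drawn double on both sides. C8 now carries double bonds to both C1 and O3, and C5 is a ketone carbon bearing the silicon group. Geometries from B3LYP-D3(BJ)/def2-SVP; on them electronic energies in the gas phase, barriers from the reactant at its lowest located minimum. Between B3LYP-D3(BJ)/def2-SVP and ωB97M-V/def2-TZVP this step's barrier moves by +1.5 kcal/mol: from 29.7 kcal/mol to 31.2 kcal/mol. The class's own record, 219 steps computed alike: a median move of -0.5 kcal/mol, eight of ten from -2.4 kcal/mol to +0.3 kcal/mol: this step lies over the upper end of that span. Between B3LYP-D3(BJ)/def2-SVP and ωB97M-V/def2-TZVP the class's median move is small, -0.5 kcal/mol: on a next step of this class computed alike it is the allowance that counts: 1.9 kcal/mol around the barrier at B3LYP-D3(BJ)/def2-SVP with the median added, as in eight of ten or more of these steps. On this step itself 29.7 kcal/mol with the median added gives 29.2 kcal/mol, 2.0 kcal/mol from the 31.2 kcal/mol at ωB97M-V/def2-TZVP: outside that allowance.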